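How high is the barrier of the step below in two calculations on one set of geometries, and what allowance does a next step of its class need? The groups at the reacting atoms stand in the reaction as drawn: `[Cl:3][C:9][Cl:5].CC(C)(c1cccc(C(F)(F)F)c1)[C:6]#[CH:2]>>CC(C)(c1cccc(C(F)(F)F)c1)[C:6]1=[CH:2][C@@:9]1([Cl:3])[Cl:5]`. As drawn, from left to right, this step is an addition of a singlet carbene to an alkyne (a cyclopropene forms).

The carbene is `[Cl:3][C:9][Cl:5]`. Its carbon, C9, carries two chlorine atoms, Cl3 and Cl5, has no hydrogen, and has two bonds in all. The alkyne is `[CH:2]#[C:6]C(C)(C)c1cccc(C(F)(F)F)c1`, and its triple bond stands at the end of the chain. C2 is the end carbon and bears one hydrogen. C6 is the inner carbon and bears a carbon that has no hydrogen on it and holds two methyl groups and a benzene ring. That ring carries a trifluoromethyl group in the meta position to its point of attachment, and the benzene ring begins two bonds away from C6. The two ends of the triple bond differ as drawn: a hydrogen on C2, a carbon substituent on C6.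

Three atoms react: C9 from the carbene, C2 and C6 from the alkyne. Two bonds form, C9-C2 and C9-C6, and both start from the same carbon. C2-C6 drops from a triple to a double bond. Both chlorine atoms stay on C9, and the methyl groups, the benzene ring and the trifluoromethyl group stand outside every bond that changes as drawn. New in the product `CC(C)([C:6]1=[CH:2][C:9]1([Cl:3])[Cl:5])c1cccc(C(F)(F)F)c1` is a three-membered ring of C2, C6 and C9: C9 now has four bonds, two in the ring and two to chlorine, while C2 keeps its hydrogen and C6 its carbon substituent on the ring double bond.

Gas phase, electronic energies, barriers from the complex of the two partners; the geometries come from B3LYP-D3(BJ)/def2-SVP. A complex of the two molecules lies 6.9 kcal/mol below them at B3LYP-D3(BJ)/def2-SVP, and the saddle point 3.5 kcal/mol below them: counted from the separated molecules the barrier would be negative, so the barriers here count from the complex. Keep basis-set superposition in mind: with a double-zeta basis, partners that sit close use each other's basis functions, so the complex and the saddle point both come out a few kcal/mol too low relative to the separated molecules. At B3LYP-D3(BJ)/def2-SVP this step's barrier is 3.4 kcal/mol, at B3LYP-D3(BJ)/def2-TZVP 4.4 kcal/mol: a move by +1.0 kcal/mol. The 111 steps of its class computed alike show +0.6 kcal/mol in the median for that change, eight of ten between 0.0 kcal/mol and +1.1 kcal/mol: this step lies inside that span. A next step of this class computed alike: its barrier at B3LYP-D3(BJ)/def2-SVP plus the class's median, give or take 0.6 kcal/mol, is what to expect at B3LYP-D3(BJ)/def2-TZVP: it held in eight of ten or more of these steps. For this step the sum is 4.0 kcal/mol and the barrier at B3LYP-D3(BJ)/def2-TZVP 4.4 kcal/mol: 0.4 kcal/mol apart, within the allowance; taken as it is, the barrier at B3LYP-D3(BJ)/def2-SVP misses that at B3LYP-D3(BJ)/def2-TZVP by 1.0 kcal/mol; this step is one of the 111 steps counted.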